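`C=C[C:4](C(=O)OC)=[N+:2]=[N-:5].C[C:3]#[C:1]Br`

Two bonds have to be made in this step: C4-C1 forms and N5-C3 forms. No bond of either molecule is broken outright. The partners are the diazo compound `C=C[C:4](=[N+:2]=[N-:5])C(=O)OC`, which carries a vinyl group and a methyl ester group on C4, and the alkyne `C[C:3]#[C:1]Br`, in which C1 bears the bromine atom and C3 the methyl group. In the labelled reaction `C=C[C:4](C(=O)OC)=[N+:2]=[N-:5].C[C:3]#[C:1]Br>>C=C[C@@:4]1(C(=O)OC)[N:2]=[N:5][C:3](C)=[C:1]1Br` the chain C4, N2, N5 of the diazo compound meets the two alkyne carbons. C4-N2 drops to a single bond. C1-C3, drawn as a triple bond in the alkyne, is drawn as a double bond in the product `C=C[C@@:4]1(C(=O)OC)[N:2]=[N:5][C:3](C)=[C:1]1Br`. C4 ends up bonded to four different neighbours: the vinyl group, the ester group, N2 and C1. At the saddle point the reacting atoms form a ring of five atoms, with the ester carbonyl group s-trans to the C4-N2 bond. The saddle point and the minima on both sides were optimised at B3LYP-D3(BJ)/def2-SVP in the gas phase; every other level enters as a single point on these structures. How high is the barrier at the level of the geometries, and what does each of the other levels give for it and for the reaction energy? A convention is needed at this point: what follows is electronic energy at B3LYP-D3(BJ)/def2-SVP in the gas phase wherever nothing else is named, with each barrier counted from the separated molecules. For the approach of the two molecules the calculation finds a barrier in electronic energy above the separated molecules at B3LYP-D3(BJ)/def2-SVP in the gas phase that comes to 16.3 kcal/mol. The ring closure comes with a reaction energy in electronic energy between the separate, relaxed molecules of the two sides at B3LYP-D3(BJ)/def2-SVP in the gas phase that comes to -43.3 kcal/mol. The other basis sets come next. A single point yields a barrier in electronic energy above the separated molecules at B3LYP-D3(BJ)/6-31G(d)//B3LYP-D3(BJ)/def2-SVP in the gas phase that comes to 14.5 kcal/mol. As for the shift, set against B3LYP-D3(BJ)/def2-SVP, B3LYP-D3(BJ)/6-31G(d)//B3LYP-D3(BJ)/def2-SVP lowers the barrier, counted from the separated molecules, by 1.7 kcal/mol, both in electronic energy in the gas phase. The product side then stands at a reaction energy in electronic energy between the separate, relaxed molecules of the two sides at B3LYP-D3(BJ)/6-31G(d)//B3LYP-D3(BJ)/def2-SVP in the gas phase that comes to -47.2 kcal/mol. The next single point has a barrier in electronic energy above the separated molecules at B3LYP-D3(BJ)/def2-TZVP//B3LYP-D3(BJ)/def2-SVP in the gas phase that comes to 19.2 kcal/mol. Here, set against B3LYP-D3(BJ)/def2-SVP, B3LYP-D3(BJ)/def2-TZVP//B3LYP-D3(BJ)/def2-SVP raises the barrier, counted from the separated molecules, by 2.9 kcal/mol, both in electronic energy in the gas phase. It is paired with a reaction energy in electronic energy between the separate, relaxed molecules of the two sides at B3LYP-D3(BJ)/def2-TZVP//B3LYP-D3(BJ)/def2-SVP in the gas phase that comes to -38.1 kcal/mol. Two further levels remain. One of them returns a barrier in electronic energy above the separated molecules at M06-2X/def2-TZVP//B3LYP-D3(BJ)/def2-SVP in the gas phase that comes to 23.6 kcal/mol. Set against B3LYP-D3(BJ)/def2-SVP, M06-2X/def2-TZVP//B3LYP-D3(BJ)/def2-SVP raises the barrier, counted from the separated molecules, by 7.3 kcal/mol, both in electronic energy in the gas phase. Its companion value is a reaction energy in electronic energy between the separate, relaxed molecules of the two sides at M06-2X/def2-TZVP//B3LYP-D3(BJ)/def2-SVP in the gas phase that comes to -40.1 kcal/mol. What does the remaining level give? The result is a barrier in electronic energy above the separated molecules at ωB97M-V/def2-TZVP//B3LYP-D3(BJ)/def2-SVP in the gas phase that comes to 20.8 kcal/mol. Set against B3LYP-D3(BJ)/def2-SVP, ωB97M-V/def2-TZVP//B3LYP-D3(BJ)/def2-SVP raises the barrier, counted from the separated molecules, by 4.5 kcal/mol, both in electronic energy in the gas phase. For the formation of the product the same single points lead to a reaction energy in electronic energy between the separate, relaxed molecules of the two sides at ωB97M-V/def2-TZVP//B3LYP-D3(BJ)/def2-SVP in the gas phase that comes to -47.4 kcal/mol.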